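`[CH2:3]=[O+:4][O-:5].CC(C)(C)[CH:6]=[CH2:8]>>CC(C)(C)[CH:6]1[CH2:3][O:4][O:5][CH2:8]1`

`[CH2:3]=[O+:4][O-:5].c1csc([CH:6]=[CH2:8])c1>>c1csc([CH:6]2[CH2:3][O:4][O:5][CH2:8]2)c1`

Taken from left to right as drawn, the one reaction is a 1,3-dipolar cycloaddition of a carbonyl oxide to an alkene and so is the other.

Only the group on C6 separates the two reactions: the tert-butyl member carries a tert-butyl group there, and the 2-thienyl member carries a 2-thienyl group, bonded through the ring carbon next to sulfur. On the left-hand side of each stand two separate molecules. One is the carbonyl oxide, a chain of three atoms with C3 double-bonded to O4, a formal positive charge on O4 and a formal negative charge on O5. The other is an alkene whose double bond joins C6 to the terminal methylene carbon C8. The right-hand side of each is one molecule, built on a five-membered ring of three carbons and two oxygens and free of formal charges. Its ring runs C6, C3, O4, O5, C8 and back to C6. C3-C6 and O5-C8 are new bonds in both members. No pair of bonded atoms comes apart: C3-O4 drops to a single bond, and C6-C8 drops to a single bond. The varied group sits on an atom whose bonds change: on the alkene carbon C6 at the left, and on the ring carbon C6, bonded to C3 and C8, at the right.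

A reaction energy is, for both members, the difference between the separate, relaxed molecules of the two sides, left-hand side subtracted from right-hand side; what is compared throughout is the electronic reaction energy in the gas phase; structures are not part of the comparison: reactants and products are those optimised at B3LYP-D3(BJ)/def2-SVP for both levels; a difference of 1.0 kcal/mol or less is too close to call; above that, the lower reaction energy is the more negative or less positive one.

At B3LYP/def2-SVP, -61.1 kcal/mol is computed as the reaction energy of the tert-butyl member, -58.2 kcal/mol as that of the 2-thienyl member; the two differ by 2.9 kcal/mol, with the tert-butyl member the lower.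

The reaction energies at B3LYP-D3(BJ)/def2-SVP are -66.7 kcal/mol (the tert-butyl member) and -63.0 kcal/mol (the 2-thienyl member): the tert-butyl member is lower in reaction energy by 3.7 kcal/mol.

Subtracting the tert-butyl member's reaction energy from the 2-thienyl member's gives the energy of a formal exchange: the 2-thienyl member's reaction forwards, the tert-butyl member's backwards.

The step from B3LYP/def2-SVP to B3LYP-D3(BJ)/def2-SVP changes the reaction energy of the tert-butyl member by -5.6 kcal/mol and that of the 2-thienyl member by -4.8 kcal/mol; the difference between the two changes by 0.8 kcal/mol, from +2.9 kcal/mol to +3.7 kcal/mol.

Within the class (196 counted pairs from 175 reactions), signs aside, the median is 5.0 kcal/mol for a reaction energy's shift and 0.3 kcal/mol for a difference's change, and 0.7 kcal/mol bounds the change in eight pairs out of ten; a lower member is named at B3LYP/def2-SVP in 127 pairs; at B3LYP-D3(BJ)/def2-SVP that member stays lower in 123, gives way in none, and the call is too close in 4; this pair was itself counted.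

Looking ahead to the next pair of this class, the difference at B3LYP-D3(BJ)/def2-SVP can be put equal to the one at B3LYP/def2-SVP, a rule that is off by 0.7 kcal/mol or less eight times out of ten; in 123 of the 127 ranked pairs the lower member stays the same; for a single reaction energy the median shift is 5.0 kcal/mol, two times the difference's 0.3 kcal/mol or more; what is measured is the change of level, not the error of either level.

Carried over unchanged, this pair's difference would be off by 0.8 kcal/mol, outside the 0.7 kcal/mol allowed; at B3LYP/def2-SVP as at B3LYP-D3(BJ)/def2-SVP, the lower reaction energy belongs to the tert-butyl member.

How often such an estimate holds was counted on some computed cases of the class; for further cases it may hold less often.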